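The forecaster's first thought on seeing `C/[CH:10]=[CH:1]/C.N#Cc1ccc([C:5](=[O:4])[O:7][OH:3])cc1>>C[C@@H:10]1[C@@H:1](C)[O:3]1.N#Cc1ccc([C:5]([OH:4])=[O:7])cc1` was that O3 would pass to C1 and C10 at once. As drawn, from left to right, this step is an epoxidation of an alkene by a peracid (the Prilezhaev reaction). Partner A is `C/[CH:10]=[CH:1]/C`, which bears C1 and C10, and partner B is `N#Cc1ccc([C:5](=[O:4])[O:7][OH:3])cc1`, which bears O3, O4, C5, O7 and H3.

The forecaster reasoned that the two methyl groups on partner A would make its double bond a good nucleophile toward the electrophilic oxygen. It reasoned that the cyano group on partner B should make O3 more electrophilic and that the departing fragment would carry its developing negative charge more easily. Both influences were expected to lower the barrier. The forecaster reasoned that bringing two separate molecules together should add an entropic penalty to a free-energy barrier. The forecaster judged that these influences would combine into one figure for that barrier.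

The forecaster argued that C1 and C10 should bond alike, since the two carbons are equivalent by substitution. It expected C10-O3 to be long at the transition state and O3-O7 to be noticeably stretched from its resting length. The forecaster reasoned that the forming bonds would stay far from product length and that O3-O7 would be only moderately extended. It expected the migration of the proton to be incomplete. The forecaster concluded that an exothermic step should have an early transition state.

Now to the calculation. Energies are given in free energy (harmonic, 1 atm) at ωB97M-V/def2-TZVP//B3LYP-D3(BJ)/def2-SVP in the gas phase and a barrier is counted from the separated molecules, unless something else is named. The orbitals of the two molecules offer a starting point: the gap from the HOMO of partner B to the LUMO of partner A at B3LYP-D3(BJ)/def2-SVP, 8.5 eV, is larger than the gap from the HOMO of partner A to the LUMO of partner B at B3LYP-D3(BJ)/def2-SVP, 3.8 eV. At the saddle point the cost of deformation can be assigned to each partner, and the electronic distortion energy of partner B at B3LYP-D3(BJ)/def2-SVP in the gas phase, 24.2 kcal/mol, is larger than that of partner A, 1.1 kcal/mol. Set against the attraction between the deformed partners, the 1.1 kcal/mol of electronic energy to distort partner A, the 24.2 kcal/mol of electronic energy to distort partner B and the electronic interaction energy of -17.5 kcal/mol between them add up to the barrier of 7.8 kcal/mol in electronic energy above the separated molecules at B3LYP-D3(BJ)/def2-SVP in the gas phase.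

The free-energy barrier can then be followed across several methods. Keeping the structures of the saddle point and of the minima on both sides as B3LYP-D3(BJ)/def2-SVP gave them, the barrier in free energy (harmonic, 1 atm) above the separated molecules in the gas phase is 18.5 kcal/mol at B3LYP-D3(BJ)/def2-SVP, 30.8 kcal/mol at M06-2X/6-311+G(d,p), 27.9 kcal/mol at ωB97X-D/def2-SVP, 28.9 kcal/mol at ωB97X-D/def2-TZVP and 28.8 kcal/mol at ωB97M-V/def2-TZVP. The blind forecast of 24.0 kcal/mol for the barrier in free energy (harmonic, 1 atm) above the separated molecules at ωB97M-V/def2-TZVP//B3LYP-D3(BJ)/def2-SVP in the gas phase was 4.8 kcal/mol too low. For the step as a whole, the calculation arrives at a reaction energy that comes to -51.5 kcal/mol in free energy (harmonic, 1 atm) between the separate, relaxed molecules of the two sides at ωB97M-V/def2-TZVP//B3LYP-D3(BJ)/def2-SVP in the gas phase.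

The geometry of the saddle point comes next, beginning with the peroxide link. The optimised path has O3-O7 measuring 1.42 Å at the reactant end of the path and O3-O7 measuring 1.80 Å at the transition state. The forecast of 1.85 Å for O3-O7 was 0.05 Å too long, which counts as a hit. On the side of partner A, the computed path has C10-O3 measuring 1.44 Å at the product end of the path and C10-O3 measuring 2.15 Å at the transition state. The forecast of 2.02 Å for C10-O3 was 0.13 Å too short, which counts as a hit. The second carbon-oxygen contact can be set beside it: C1-O3 at the transition state, 2.11 Å, is shorter than C10-O3, 2.15 Å.

How far has each bond come at this point? The charges are IAO charges and the bond orders are of Wiberg's kind, in the IAO basis, at B3LYP-D3(BJ)/def2-SVP. On the transfer of charge, partner A has given up 0.34 e of charge at the transition state. For the two carbon-oxygen contacts, the bond order of C10-O3 at the transition state, 0.26, and that of C1-O3, 0.27, are about the same. In terms of progress, C10-O3 stands at 28% of its change in bond order at the transition state, and O3-O7 stands at 44% of its change in bond order. For the proton, O3-H3 stands at 7% of its change in bond order, and H3-O4 stands at 13% of its change in bond order. Over all the bonds in play, the several forming and breaking bonds have made 24% of their change in bond order on average. The blind forecast that the transition state would be early holds: the transition state is early.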